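`CN(C)C(=O)[CH2:2][C:4](=O)[N:5]=[N+:9]=[N-:1]>>CN(C)C(=O)[CH2:2][N:5]=[C:4]=O.[N:9]#[N:1]`

`CC(=O)OC[CH2:2][C:4](=O)[N:5]=[N+:9]=[N-:1]>>CC(=O)OC[CH2:2][N:5]=[C:4]=O.[N:9]#[N:1]`

Taken from left to right as drawn, the one reaction is a Curtius rearrangement and so is the other.

The single change between the two: C2 carries a dimethylcarbamoyl group in the dimethylcarbamoyl member and an acetoxymethyl group in the acetoxymethyl member. In the dimethylcarbamoyl member the amide carbonyl carbon of that group is bonded straight to C2; in the acetoxymethyl member a methylene carbon is bonded to C2, and the ester oxygen is bonded to that methylene. Left-hand side, both members: one molecule, an acyl azide, with C2 bonded to the carbonyl carbon C4, C4 bonded to N5, and the nitrogen chain N5, N9, N1 at the end. Right-hand side, both members: two molecules, an isocyanate with C2 bonded to N5 and N5 bonded to C4, plus dinitrogen made of N9 and N1. The new bond is C2-N5. C2-C4 breaks and N5-N9 breaks. C4-N5, single on the left, rises to a double bond. N9-N1 is drawn double on the left and triple on the right. C2 is one of the atoms whose bonds change, so the changed group sits directly on such an atom, on the left-hand side and the right-hand side alike.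

The four numbers rest on the structures optimised in the gas phase; the four reaction energies are electronic energies, computed at B3LYP-D3(BJ)/def2-SVP; for both members the reaction energy is taken between the separate, relaxed molecules of the two sides, right-hand side less left-hand side; which member has the lower, that is the more negative, reaction energy is said only for differences above 1.0 kcal/mol. The dimethylcarbamoyl member's reaction energy in the gas phase amounts to -44.6 kcal/mol, the acetoxymethyl member's to -44.5 kcal/mol: a difference of 0.1 kcal/mol, too close to call. For the reaction energy in a conductor-like polarizable continuum model of acetonitrile the calculation returns -45.5 kcal/mol for the dimethylcarbamoyl member and -43.9 kcal/mol for the acetoxymethyl member; the difference comes to 1.6 kcal/mol, and the lower value belongs to the dimethylcarbamoyl member. Subtracting the dimethylcarbamoyl member's reaction energy from the acetoxymethyl member's gives the energy of a formal exchange: the acetoxymethyl member's reaction forwards, the dimethylcarbamoyl member's backwards. The shifts from the gas phase to the conductor-like model of acetonitrile are -0.9 kcal/mol (the dimethylcarbamoyl member) and +0.6 kcal/mol (the acetoxymethyl member); the difference reads +0.1 kcal/mol in the gas phase and +1.6 kcal/mol in the conductor-like model of acetonitrile and so changes by 1.5 kcal/mol. The count for this class covers 297 pairs built from 203 reactions: this change of medium shifts a reaction energy by 0.6 kcal/mol and the difference within a pair by 0.4 kcal/mol, median sizes; in eight pairs out of ten the difference changes by at most 0.9 kcal/mol; a lower member is named in the gas phase in 148 pairs; in the conductor-like model of acetonitrile that member stays lower in 124, gives way in none, and the call is too close in 24; this pair was itself counted. Given a further pair from this class, carry the difference in the gas phase over unchanged; eight times out of ten the difference in the conductor-like model of acetonitrile lies within 0.9 kcal/mol of that; in 124 of the 148 ranked pairs the lower member stays the same; for a single reaction energy the median shift is 0.6 kcal/mol, above the difference's 0.4 kcal/mol yet under two times that; the accuracy of the continuum model is not what these counts test. Held against that rule, this pair's difference changes by 1.5 kcal/mol, outside the rule's 0.9 kcal/mol; the call is too close in the gas phase; in the conductor-like model of acetonitrile the lower reaction energy belongs to the dimethylcarbamoyl member.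

How often such an estimate holds was counted on some computed cases of the class; for further cases it may hold less often.

The gas-phase reaction energies are better taken from ωB97M-V/def2-TZVP, which on the same geometries gives -54.4 kcal/mol for the dimethylcarbamoyl member and -53.3 kcal/mol for the acetoxymethyl member. By those values the dimethylcarbamoyl member has the lower reaction energy.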